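The bonds to make and break are those in `C[C:1](=[O:7])[N:6](O)[C:4](C)(C)C>>C/[C:1]([O:7][C:4](C)(C)C)=[N:6]\O`: C4-O7 is made and C4-N6 is broken.

The bonds that change in this step: a carbon-oxygen bond forms, a carbon-nitrogen bond breaks, a carbon-nitrogen single bond becomes a double bond and a carbon-oxygen double bond becomes a single bond; the members of its class, steps that start from one molecule, drawn from two public data sets and recomputed here, share this pattern. For the class it counts which bonds change and which of them share an atom, nothing else in the molecule; no member has more than 10 non-hydrogen atoms.

The starting molecule is a hydroxamic acid, with an acetyl group on N6: C1 is its carbonyl carbon and O7 its carbonyl oxygen. Besides that acetyl group, N6 bears a hydroxyl group and a tert-butyl group, and it has no hydrogen of its own. C1 bears a methyl group, the double bond to O7 and the single bond to N6. O7 is bonded to C1 and to nothing else. C4 is the quaternary carbon of the tert-butyl group, holding three methyl groups and its one bond to N6. In the reactant, C4 and O7 are three bonds apart along the chain O7, C1, N6, C4. The drawing shows one molecule and no second reagent, and the tert-butyl group is handed from N6 to O7 within it. At the saddle point the reacting atoms C1, N6, C4 and O7 form a ring of four atoms. The product is an imidate. New in it are the C4-O7 bond, which puts the tert-butyl group on O7, and the double bond between C1 and N6, whose nitrogen now bears only the hydroxyl group.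

On geometries from B3LYP-D3(BJ)/def2-SVP throughout: electronic energies in the gas phase, with barriers from the minimum at the reactant end of the path. From B3LYP-D3(BJ)/def2-SVP to ωB97M-V/def2-TZVP this step's barrier goes from 62.3 kcal/mol to 65.6 kcal/mol: by +3.3 kcal/mol. Over 122 steps of the class, computed alike, that change has a median of -1.3 kcal/mol; its middle eight tenths run from -2.6 kcal/mol to +2.0 kcal/mol: this step lies over the upper end of that span. Here the allowance outweighs the class's median move, -1.3 kcal/mol; the barrier at ωB97M-V/def2-TZVP of a next step computed alike is estimated by its barrier at B3LYP-D3(BJ)/def2-SVP with the class's median added, give or take 3.3 kcal/mol: of the steps counted, eight of ten or more bear that out. Taken as it is, this step's barrier at B3LYP-D3(BJ)/def2-SVP misses the one at ωB97M-V/def2-TZVP by 3.3 kcal/mol; once the median is added the distance is 4.6 kcal/mol (the sum: 61.0 kcal/mol): outside the allowance; here the barrier at B3LYP-D3(BJ)/def2-SVP taken as it is lies nearer than the sum. This step is itself among the 122 steps counted.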